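`CC(=O)[C:7]#[N+:4][N-:6]C.CCC[C:2]#[N:1]`

The ring in which the bonds change, that of the reacting atoms at the saddle point, has five atoms, C7, N4, N6, C2 and N1, in the step `CC(=O)[C:7]#[N+:4][N-:6]C.CCC[C:2]#[N:1]>>CCC[c:2]1[n:6](C)[n:4][c:7](C(C)=O)[n:1]1`. The step drawn here, read from left to right, is a 1,3-dipolar cycloaddition of a nitrile imine to a nitrile.

Which atoms are joined at the start? C7 bears the acetyl group and stands triply bonded to N4, which carries the positive charge; N6 carries the methyl group and the negative charge. In the nitrile, C2 bears the propyl chain and stands triply bonded to N1. Two bonds form: C7-N1 and N6-C2.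

Where do the structures come from? The saddle point and the minima on both sides were optimised at B3LYP-D3(BJ)/def2-SVP in the gas phase, and every other level named here is a single point on those structures.

How high is the barrier at the geometry's own level, and what is the reaction energy? Unless something else is named, an energy here is an electronic energy at B3LYP-D3(BJ)/def2-SVP in the gas phase, and a barrier is counted from the separated molecules. The calculation gives the step a 2.6 kcal/mol barrier in electronic energy above the separated molecules at B3LYP-D3(BJ)/def2-SVP in the gas phase. For the whole reaction it gives a reaction energy in electronic energy between the separate, relaxed molecules of the two sides at B3LYP-D3(BJ)/def2-SVP in the gas phase that comes to -80.6 kcal/mol.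

What does B3LYP/def2-SVP give for the step? Here the computed barrier is an 8.1 kcal/mol barrier in electronic energy above the separated molecules at B3LYP/def2-SVP//B3LYP-D3(BJ)/def2-SVP in the gas phase. Beside it stands a reaction energy in electronic energy between the separate, relaxed molecules of the two sides at B3LYP/def2-SVP//B3LYP-D3(BJ)/def2-SVP in the gas phase that comes to -74.1 kcal/mol. Set against B3LYP-D3(BJ)/def2-SVP, B3LYP/def2-SVP//B3LYP-D3(BJ)/def2-SVP raises the barrier, counted from the separated molecules, by 5.5 kcal/mol, both in electronic energy in the gas phase.

What comes out at ωB97X-D/def2-SVP, which keeps the basis set of the levels so far? The step now shows a 5.5 kcal/mol barrier in electronic energy above the separated molecules at ωB97X-D/def2-SVP//B3LYP-D3(BJ)/def2-SVP in the gas phase. For the whole reaction there is a reaction energy in electronic energy between the separate, relaxed molecules of the two sides at ωB97X-D/def2-SVP//B3LYP-D3(BJ)/def2-SVP in the gas phase that comes to -90.6 kcal/mol. Set against B3LYP-D3(BJ)/def2-SVP, ωB97X-D/def2-SVP//B3LYP-D3(BJ)/def2-SVP raises the barrier, counted from the separated molecules, by 2.9 kcal/mol, both in electronic energy in the gas phase.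

And with another basis set, at ωB97X-D/def2-TZVP? The computed step has a 9.6 kcal/mol barrier in electronic energy above the separated molecules at ωB97X-D/def2-TZVP//B3LYP-D3(BJ)/def2-SVP in the gas phase. Next to that comes a reaction energy in electronic energy between the separate, relaxed molecules of the two sides at ωB97X-D/def2-TZVP//B3LYP-D3(BJ)/def2-SVP in the gas phase that comes to -81.2 kcal/mol. Set against B3LYP-D3(BJ)/def2-SVP, ωB97X-D/def2-TZVP//B3LYP-D3(BJ)/def2-SVP raises the barrier, counted from the separated molecules, by 7.0 kcal/mol, both in electronic energy in the gas phase.

What of a third basis set, at ωB97X-D/6-311+G(d,p)? The step then has a 7.9 kcal/mol barrier in electronic energy above the separated molecules at ωB97X-D/6-311+G(d,p)//B3LYP-D3(BJ)/def2-SVP in the gas phase. The two sides of the reaction are set apart by a reaction energy in electronic energy between the separate, relaxed molecules of the two sides at ωB97X-D/6-311+G(d,p)//B3LYP-D3(BJ)/def2-SVP in the gas phase that comes to -82.7 kcal/mol. Set against B3LYP-D3(BJ)/def2-SVP, ωB97X-D/6-311+G(d,p)//B3LYP-D3(BJ)/def2-SVP raises the barrier, counted from the separated molecules, by 5.3 kcal/mol, both in electronic energy in the gas phase.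

One level remains open: what does M06-2X/6-31G(d) give? The computed step shows a 6.3 kcal/mol barrier in electronic energy above the separated molecules at M06-2X/6-31G(d)//B3LYP-D3(BJ)/def2-SVP in the gas phase. With it goes a reaction energy in electronic energy between the separate, relaxed molecules of the two sides at M06-2X/6-31G(d)//B3LYP-D3(BJ)/def2-SVP in the gas phase that comes to -86.8 kcal/mol. Set against B3LYP-D3(BJ)/def2-SVP, M06-2X/6-31G(d)//B3LYP-D3(BJ)/def2-SVP raises the barrier, counted from the separated molecules, by 3.7 kcal/mol, both in electronic energy in the gas phase.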